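On seeing `N[C:7]1=[CH:3][CH2:4][C:5]1=O`, the forecaster thought of a four-membered ring coming apart into two pieces. The drawn structures say as much. C7 carries the amino group and is double-bonded to C3. C3 is joined to the methylene carbon C4, C4 to the carbonyl carbon C5, and C5 closes the ring back to C7. In the step C4-C3 breaks and C5-C7 breaks. C4 and C5 leave as `C=C=O`, and C7 and C3 leave as `C#CN`.

The forecaster reasoned that such a splitting could not engage all four ring atoms evenly. It therefore expected an uneven transition state that would lean on whatever help the substituents could give. The forecaster judged the amino group on C7 to be the decisive one. It reasoned that a stretching C4-C3 bond would leave positive character on C3, which it mistakenly supposed would be passed through C7 to nitrogen, though the amino group is placed to stabilise a cation at C7 rather than at C3. It thought the negative character left on C4 would spread into the neighbouring carbonyl group. The other order of events was thought to be costlier, since it would leave a poorly supported negative charge on the carbonyl carbon. So the forecaster expected C4-C3 to be very long at the transition state, and it expected C5-C7 to be stretched only somewhat and still partly bonded.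

On the energy, the forecaster argued that trading two single bonds for two new pi bonds would cost energy overall. It also held that the awkward orbital situation would keep the climb high even with the supposed help of the amino group. Because the step should cost energy and C4-C3 should be far gone, the forecaster expected the transition state to sit late on the path.

Now the calculation, geometry to begin with. The ring starts with C4-C3 measuring 1.53 Å at the reactant end of the path and C5-C7 measuring 1.50 Å. The calculation gives a saddle point with lengths of 2.58 Å for C4-C3 and 1.71 Å for C5-C7 at the transition state, and with a single imaginary frequency of 382i cm-1. For what follows, by bond order is meant the Wiberg bond order in the IAO basis, by charge the IAO charge. The calculation finds a C4-C3 bond order of 0.25 at the transition state and a C5-C7 bond order of 0.60. As for the sequence, along the path C5-C7 lags behind C4-C3, and the path has a single stage. The charges at the two ends of the C4-C3 bond answer the question of polarisation: the calculation gives -0.29 e on C4 at the reactant end of the path and -0.20 e on C3. At the saddle point it gives -0.42 e on C4 at the transition state and -0.18 e on C3. Counting both ring bonds, on average the two breaking bonds stand at 58% of their change in bond order.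

Then the energies: energies are given in electronic energy at B3LYP-D3(BJ)/def2-SVP in the gas phase, unless something else is named, and a barrier is counted from the minimum at the reactant end of the path. The calculation gives a barrier of 68.3 kcal/mol in electronic energy above the minimum at the reactant end of the path at B3LYP-D3(BJ)/def2-SVP in the gas phase. The fragments come out with a reaction energy of 42.9 kcal/mol in electronic energy between the minima at the two ends of the path at B3LYP-D3(BJ)/def2-SVP in the gas phase.

The verdicts go item by item. On the bond next to the methylene carbon, the blind forecast of 2.25 Å for C4-C3 at the transition state came out 0.33 Å too short. On the bond next to the carbonyl carbon, the forecast of 1.85 Å for C5-C7 came out 0.14 Å too long, which counts as a hit. On the place of the saddle point along the path, the blind forecast that the transition state would be late does not hold: the transition state is central. On the height of the climb, the blind forecast of 42.0 kcal/mol for the barrier in electronic energy above the minimum at the reactant end of the path at B3LYP-D3(BJ)/def2-SVP in the gas phase came out 26.3 kcal/mol too low.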